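Bonds to make in `CC(C)/[C:9](=[CH:1]\COC[CH:8]=[CH2:2])[CH:7]=[CH2:4]>>CC(C)[C:9]1=[CH:7][CH2:4][CH2:2][C@@H:8]2COC[C@@H:1]21`: C1-C8 and C4-C2. In the same step, C1-C9, C7-C4 and C8-C2 each drop to a single bond, and C9-C7 rises to a double bond.

The step drawn here, read from left to right, is an intramolecular Diels-Alder reaction.

Reading the reactant for my own notes: C1, C9, C7 and C4 make up the diene, and C8 and C2 make up the alkene. C9 carries the isopropyl group. The chain from C1 to C8 runs through a methylene, an oxygen and a second methylene, and none of its bonds changes in the drawing. The drawn product has a six-membered carbocycle of C1, C9, C7, C4, C2 and C8. This ring shares C1-C8 with a five-membered ring that holds the oxygen. The double bond of the product sits at C9-C7.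

The saddle point and the minima on both sides were optimised at B3LYP-D3(BJ)/def2-SVP, and the saddle point has the cis shape. M06-2X/6-311+G(d,p) and ωB97M-V/def2-TZVP are single points on those geometries. Open points to settle: how high is the barrier at each level, how far apart are the numbers, and what does each level give for the reaction energy?

The level is B3LYP-D3(BJ)/def2-SVP in the gas phase, the energies are given in electronic energy and a barrier is counted from the reactant at its lowest located minimum, unless something else is named.

Shifts come before the barriers themselves. In the calculation, set against B3LYP-D3(BJ)/def2-SVP, M06-2X/6-311+G(d,p)//B3LYP-D3(BJ)/def2-SVP raises the barrier, counted from the reactant at its lowest located minimum, by 2.8 kcal/mol; both barriers are in electronic energy in the gas phase. The other single-point level comes next: set against B3LYP-D3(BJ)/def2-SVP, ωB97M-V/def2-TZVP//B3LYP-D3(BJ)/def2-SVP raises the barrier, counted from the reactant at its lowest located minimum, by 4.0 kcal/mol; both barriers are in electronic energy in the gas phase.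

Now the barriers themselves, in the same order of levels, starting from the level of the geometry. Level after level on the same structures (the saddle point and the minima on both sides, from B3LYP-D3(BJ)/def2-SVP), the barrier in electronic energy above the reactant at its lowest located minimum in the gas phase reads 19.8 kcal/mol at B3LYP-D3(BJ)/def2-SVP, 22.6 kcal/mol at M06-2X/6-311+G(d,p) and 23.8 kcal/mol at ωB97M-V/def2-TZVP.

Now the reaction energies, for the whole path from the open chain to the two rings. At the level of the geometry, the step carries a reaction energy of -40.7 kcal/mol at B3LYP-D3(BJ)/def2-SVP in the gas phase, in electronic energy, between the reactant and the product, each at its lowest located minimum. The first single-point level has a reaction energy of -42.7 kcal/mol at M06-2X/6-311+G(d,p)//B3LYP-D3(BJ)/def2-SVP in the gas phase, in electronic energy, between the reactant and the product, each at its lowest located minimum. The remaining level has a reaction energy of -44.4 kcal/mol at ωB97M-V/def2-TZVP//B3LYP-D3(BJ)/def2-SVP in the gas phase, in electronic energy, between the reactant and the product, each at its lowest located minimum.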